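Which bonds change in `C[C@H]1[C@H](C(F)(F)F)[C@@H:6]2[N:3]=[N:8][C@@:7]1(C)[N:9]=[N:4]2>>C[C@H]1[C@H](C(F)(F)F)[CH:6]=[N:3][N:8]=[C:7]1C.[N:4]#[N:9]`, and how high is the barrier of this step?

Start with the two bonds that have to break: C7-N9 and N4-C6. No bond forms between atoms that were apart, so every other change lies in a bond already drawn. C7-N8 rises to a double bond, and C6-N3 rises to a double bond. N3-N8 drops to a single bond, and N9-N4 rises to a triple bond.

Now look at how the reactant is built, since those six bonds all sit in one small cage. C6 and C7 are the two bridgeheads of a bicyclic skeleton, and three bridges of two atoms each run between them. One bridge is N3 and N8, joined by a double bond, with N3 on C6 and N8 on C7. A second bridge is N4 and N9, also joined by a double bond, with N4 on C6 and N9 on C7. The third bridge is a pair of unlabelled carbons: the one on C6 bears the trifluoromethyl group, and the one on C7 bears a methyl group. C6 carries a hydrogen, and C7 carries a methyl group. Any two bridges make up a ring of six atoms with the bridgeheads.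

Cutting C7-N9 and N4-C6 takes out one whole bridge, and that bridge leaves as dinitrogen, `N#N`. What stays behind is `C[C@H]1[C@H](C(F)(F)F)[CH:6]=[N:3][N:8]=[C:7]1C`, a ring of six atoms: C6, N3, N8, C7 and the two carbons of the third bridge. C6 and C7 each start with four neighbours and end with three. The carbon bearing the trifluoromethyl group and its methyl-bearing neighbour keep their groups.

Each number in a solvent rests on single points at the gas-phase geometries, in electronic energy at B3LYP-D3(BJ)/def2-SVP, and is set against the gas phase; the barrier is counted from the minimum at the reactant end of the path; up to 0.5 kcal/mol counts as about the same. The calculation finds a barrier of 9.4 kcal/mol in the gas phase for this step. Acetonitrile leaves the barrier unchanged to the tenth of a kcal/mol in the conductor-like model and raises it by 0.5 kcal/mol in SMD: both count as about the same as in the gas phase. Toluene raises the barrier by 0.1 kcal/mol in the conductor-like model and raises it by 0.3 kcal/mol in SMD: both count as about the same as in the gas phase. Acetonitrile and toluene leave the barrier about where the other does, 0.1 kcal/mol apart, both in the conductor-like model. The charges are IAO charges. The labelled atoms as drawn are the bridgehead carbons C6 and C7 and the four nitrogens N3, N4, N8 and N9, and the bonds that change at them are C7-N9, N4-C6, C7-N8, C6-N3, N3-N8 and N9-N4. The labelled atoms bear about as much charge, whatever its sign, at the transition state as at the reactant end of the path. In every 100 steps computed alike whose labelled atoms bear about as much charge, signs aside, at the transition state, acetonitrile in the conductor-like model lowers the barrier in 54, raises it in 13 and leaves it about the same in 33: this step belongs to the 33 with about the same barrier; in SMD acetonitrile leaves this step's barrier about the same.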